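I start at the reactant end of the path, with every bond of the bicycle still in place. Here is the step as drawn: `C[C@H]1[C@H]([N+](=O)[O-])[C@@H:5]2[C:8](=O)[O:7][C@H:6]1[CH:9]=[CH:4]2>>O=[C:8]=[O:7].C[C@H]1[C@H]([N+](=O)[O-])[CH:5]=[CH:4][CH:9]=[CH:6]1`. The step drawn here, read from left to right, is a retro-Diels-Alder loss of carbon dioxide from the bicyclic adduct of a 2-pyrone and an alkene.

I read the left side atom by atom. C5 and C6 are the two bridgeheads. Three bridges of two atoms each join them. One bridge is C4 and C9, with a double bond between them. One is the ester link, C8 and O7, with C8 on C5 and O7 on C6. C8 also carries the carbonyl oxygen. The third bridge is two saturated carbons: the one next to C5 bears the nitro group, the one next to C6 bears the methyl group.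

Now the right side. Two bonds break: C5-C8 and C6-O7. C8 and O7 leave as carbon dioxide, and O7-C8 rises to a double bond. C5-C4 rises to a double bond. C9-C6 rises to a double bond. C4-C9 drops to a single bond. What stays behind is a ring of six atoms with the nitro and methyl groups on neighbouring carbons. The drawing alone leaves the height of the climb open, and the order of the two breaks.

I fix my terms now. Read every energy as electronic energy at B3LYP-D3(BJ)/def2-SVP in the gas phase unless the sentence names something else, and every barrier as measured from the minimum at the reactant end of the path. Also, by bond order is meant the Wiberg bond order in the IAO basis, by charge the IAO charge.

I look at C5-C8 and C6-O7 on the climb. 26% into the stretch of the path in which the bonds change, the electronic energy at B3LYP-D3(BJ)/def2-SVP in the gas phase stands at 23.7 kcal/mol above the minimum at the reactant end of the path; C5-C8 is 1.59 Å long (bond order 0.85), C6-O7 is 1.92 Å long (0.62).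

How high does the climb go? The calculation gives a barrier of 32.3 kcal/mol at B3LYP-D3(BJ)/def2-SVP in the gas phase, in electronic energy, above the minimum at the reactant end of the path. Beside it stands a barrier of 39.1 kcal/mol at ωB97M-V/def2-TZVP//B3LYP-D3(BJ)/def2-SVP in the gas phase, in electronic energy, above the minimum at the reactant end of the path.

Where does the transition state lie? The transition state lies at 51% of the stretch of the path in which the bonds change.

Is that early or late? Early or late is judged here by the bond orders: on average the two breaking bonds have come 54% of their way at the transition state (early under 40%, late over 60%), which makes it central; the place on the way, in per cent of the stretch, is a second measure.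

Which bond has come further at that point? C6-O7 is further along than C5-C8 at the transition state.

Do the two bonds break together or one after the other? Along the path C5-C8 lags behind C6-O7.

At what place does each bond reach the middle of its change? C6-O7 has made half of its change by 39% of the stretch of the path in which the bonds change, and C5-C8 has made half of its change by 58% of that stretch.

The path has a single stage.

Now I return to C5-C8 and C6-O7. 97% into the stretch of the path in which the bonds change, the electronic energy at B3LYP-D3(BJ)/def2-SVP in the gas phase stands at 11.6 kcal/mol above the minimum at the reactant end of the path; C5-C8 is 2.37 Å long (bond order 0.09), C6-O7 is 2.44 Å long (0.03).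

From the point at 97% of that stretch the energy has 22.2 kcal/mol yet to fall to the minimum at the product end of the path. The step as a whole has a -10.6 kcal/mol reaction energy at B3LYP-D3(BJ)/def2-SVP in the gas phase, in electronic energy, between the minima at the two ends of the path.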